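Right, I read the drawing before anything else: `Clc1ccc([C:9]#[N+:2][S-:4])cc1.C[CH:3]=[CH2:1]>>C[C@@H:3]1[S:4][N:2]=[C:9](c2ccc(Cl)cc2)[CH2:1]1`. I take the left partner atom by atom. C9 carries a benzene ring, and that ring has a chlorine para to C9. C9 is drawn triple to N2. N2 carries a formal plus charge and is joined to S4. S4 is the end of that chain and carries a formal minus charge. Now the right partner, the alkene. C3 carries a methyl group and one hydrogen. C1 is a methylene end with two hydrogens and no other group. C1-C3 is the drawn double bond.

Now the right side of the arrow. The product holds a ring of five atoms and no formal charges. I walk round it: C3, S4, N2, C9, C1, back to C3. So two bonds form, C9-C1 and S4-C3. The methylene end C1 goes to the carbon with the benzene ring, and the methyl-bearing C3 goes to sulfur. C1-C3 drops to a single bond. C9-N2 is drawn triple on the left and double on the right. C3 now has four different neighbours, and the drawing fixes its configuration. The step drawn here, read from left to right, is a 1,3-dipolar cycloaddition of a nitrile sulfide to an alkene.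

That settles the structures. I need my conventions for the numbers now. What follows is electronic energy at B3LYP-D3(BJ)/def2-SVP in the gas phase wherever nothing else is named, with each barrier counted from the complex of the two partners. The bond orders are of Wiberg's kind, in the IAO basis.

My eye goes to C9-C1 and S4-C3. 2% into the stretch of the path in which the bonds change, the electronic energy at B3LYP-D3(BJ)/def2-SVP in the gas phase stands at 6.5 kcal/mol above the complex of the two partners; C9-C1 is 2.67 Å long (bond order 0.05), S4-C3 is 3.09 Å long (0.06).

Where does the transition state lie? The transition state comes at 34% of the stretch of the path in which the bonds change. Judged by how far the bond changes have come, the transition state is early. The path runs in one stage.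

And how high does it stand? The calculation gives an 11.3 kcal/mol barrier in electronic energy above the complex of the two partners at B3LYP-D3(BJ)/def2-SVP in the gas phase, with a 14.3 kcal/mol barrier in electronic energy above the complex of the two partners at ωB97M-V/def2-TZVP//B3LYP-D3(BJ)/def2-SVP in the gas phase beside it.

I return to C9-C1 and S4-C3. 51% into the stretch of the path in which the bonds change, the electronic energy at B3LYP-D3(BJ)/def2-SVP in the gas phase stands at 7.4 kcal/mol above the complex of the two partners; C9-C1 is 2.01 Å long (bond order 0.56), S4-C3 is 2.67 Å long (0.44). At 51% of that stretch the path is not yet at its end: the energy there lies 46.5 kcal/mol above the minimum at the product end of the path. Next comes a reaction energy of -39.1 kcal/mol in electronic energy between the minima at the two ends of the path at B3LYP-D3(BJ)/def2-SVP in the gas phase. On the same geometries the more reliable ωB97M-V/def2-TZVP gives this step a reaction energy of -48.3 kcal/mol.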